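`C=[C:5]=[C:8](C)C[NH:1][C:7](C)=O`

Four atoms make up the ring in which the bonds change at the saddle point: N1, C7, C5 and C8. The reaction as drawn is `C=[C:5]=[C:8](C)C[NH:1][C:7](C)=O>>C=[C:5]([C:7](C)=O)[C:8]1(C)C[NH:1]1`. A class here gathers steps in which the same bonds change; in this step a carbon-carbon bond forms, a carbon-nitrogen bond forms, a carbon-nitrogen bond breaks and a carbon-carbon double bond becomes a single bond; its fellow members are steps that start from one molecule, from two public data sets, recomputed here. For the class it counts which bonds change and which of them share an atom, nothing else in the molecule; no member has more than 10 non-hydrogen atoms. The starting molecule is an allene with an acetamide attached through a methylene linker. Its three allene carbons run from a terminal methylene through the central carbon C5 to C8. C8 bears a methyl group and the linking methylene carbon, which joins it to N1. N1 bears one hydrogen and the acetyl carbon C7, and C7 bears a methyl group and the carbonyl oxygen. The amide bond N1-C7 breaks. C7-C5 forms, and N1-C8 forms. C8-C5 drops to a single bond. The product holds a new three-membered ring, an aziridine made of N1, C8 and the linking methylene carbon. C8 is now a ring carbon bearing the methyl group and C5. C5 bears the terminal methylene and the acetyl group, whose carbon C7 is now a ketone carbon. B3LYP-D3(BJ)/def2-SVP, gas phase, for energies, geometries and harmonic frequencies alike; in this class one molecule passes through the saddle point, and both barriers count from the minimum at the reactant end of the path. The zero-point energy is the vibrational energy left at absolute zero; the saddle point's share less the starting point's is added to the electronic barrier. This step has an electronic barrier of 69.8 kcal/mol; with zero-point energy it stands at 68.1 kcal/mol: a correction of -1.7 kcal/mol. The class is counted over 180 steps: their median correction is -2.0 kcal/mol, and four in five of them fall between -3.8 kcal/mol and -1.2 kcal/mol; the step told here lies inside that range. With 2.0 kcal/mol taken off, the electronic barrier met the barrier with zero-point energy within 1.8 kcal/mol in at least four of five counted steps; the same serves for a further step of the class. Checked on this step itself: 67.8 kcal/mol from the rule, 68.1 kcal/mol from the calculation, a distance of 0.3 kcal/mol, inside the margin.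

How often such an estimate holds was counted on some computed cases of the class; for further cases it may hold less often.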